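`c1ccc(-c2ccc[c:3]([N:5]=[N+:1]=[N-:8])[n:4]2)cc1`

N4-N8 is the bond to make, and C3-N5 gains double-bond character in the same step, while no bond on the drawing has to be broken. N4 is the pyridine nitrogen and N8 is the terminal nitrogen of the azide, and both belong to one molecule, `c1ccc(-c2ccc[c:3]([N:5]=[N+:1]=[N-:8])[n:4]2)cc1`.

Take the starting material piece by piece. A six-membered pyridine ring carries two groups. The azide stands on C3, the ring carbon right next to N4, and its chain runs from C3 through N5 and N1 to N8. As drawn, N1 carries the formal positive charge and N8 the formal negative charge. The other ring carbon next to N4 carries a plain phenyl group with nothing on it. That leaves three ring carbons between the two substituted positions, each with a hydrogen. N4 therefore has a substituted carbon on either side and bears no group of its own.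

The product is `c1ccc(-c2ccc[c:3]3[n:5][n:1][n:8][n:4]23)cc1`, an isomer of the starting material, with every atom kept. Its new ring has five members, four nitrogens and one carbon, and it is fused to the old six-membered ring. C3 and N4 are the two atoms that both rings share. Going round the new ring from C3, the atoms are N5, N1, N8 and N4, so N1 and N8 stay bonded to each other. The three nitrogens of the azide are now all ring atoms, and the drawing of the product has no formal charges. N4 has three neighbours: C3, N8 and the carbon with the phenyl group. The phenyl group stays on its carbon, two bonds from N8, and the three hydrogen-bearing ring carbons stay in place.

As drawn, this reaction is an azide-tetrazole ring closure; a card of that class is counted over 40 such reactions that we have computed ourselves, each with a path that joins its two ends; all of them start from a 2-azidopyridine with a group at position 6. At ωB97M-V/def2-TZVP//B3LYP-D3(BJ)/def2-SVP in the gas phase, all energies are electronic; a barrier counts from the minimum at the reactant end of the path. From 19.6 kcal/mol to 22.3 kcal/mol run the middle eight tenths of the card's barriers; the median of all is 20.2 kcal/mol. As an estimate for a member left out, the median of the others has a mean absolute error of 0.9 kcal/mol; for 88% of the members it lies within two kcal/mol. The card's estimate for this reaction, made without it, comes to 20.2 kcal/mol. Computed for this reaction itself, the barrier is 19.6 kcal/mol. Among the card's barriers this one lies at the lower edge of the span that holds eight of ten. At 0.6 kcal/mol too high, the estimate's miss is about as large as the card's mean error of 0.9 kcal/mol. At the saddle point, for N4-N8 eight of ten of the card's reactions have 1.89 Å to 1.98 Å, the card estimates 1.96 Å, and the calculation gives 1.97 Å. As judged by how far its bonds have changed, the saddle point is early.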